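Which bonds have to be made, and which undone, in `CC(C)O[c:2]1[n:6][n:7][cH:5][n:9][n:11]1.[CH:1]#[CH:8]>>CC(C)O[C@:2]12[N:6]=[N:7][C@H:5]([N:9]=[N:11]1)[CH:8]=[CH:1]2`? C2-C1 and C5-C8 have to form, and each joins a ring carbon to a carbon of `[CH:1]#[CH:8]`. The ring of `CC(C)O[c:2]1[n:6][n:7][cH:5][n:9][n:11]1` has six atoms: C2, which carries the isopropoxy group, then N6, N7, C5, which carries a hydrogen, N9 and N11. C2 and C5 stand opposite each other in that ring. In `CC(C)O[C@:2]12[CH:1]=[CH:8][C@H:5]([N:7]=[N:6]1)[N:9]=[N:11]2` they are bridgeheads, linked by three bridges of two atoms each: N6 and N7, N11 and N9, C1 and C8. No atom leaves. C2-N6, C2-N11, N7-C5 and N9-C5 each drop to a single bond, N6-N7 and N11-N9 each rise to a double bond, and the triple bond C1-C8 becomes a double bond.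

The step drawn here, read from left to right, is a Diels-Alder reaction of an azine with an alkyne.

A barrier for this step is a barrier at some level, so whose number is it? The saddle point and the minima on both sides were optimised at B3LYP-D3(BJ)/def2-SVP, and every other level here is a single point on those structures. How high is the barrier at each of those levels? How far does each stand from the number of the geometry's own level? And what becomes of the reaction energy?

Energies are given in electronic energy at B3LYP-D3(BJ)/def2-SVP in the gas phase and a barrier is counted from the separated molecules, unless something else is named. The reference for all that comes next is a barrier that comes to 16.1 kcal/mol in electronic energy above the separated molecules at B3LYP-D3(BJ)/def2-SVP in the gas phase. The first single point brings a barrier that comes to 21.1 kcal/mol in electronic energy above the separated molecules at B3LYP/6-31G(d)//B3LYP-D3(BJ)/def2-SVP in the gas phase. Next comes a barrier that comes to 19.3 kcal/mol in electronic energy above the separated molecules at ωB97X-D/def2-SVP//B3LYP-D3(BJ)/def2-SVP in the gas phase. The third single point brings a barrier that comes to 19.8 kcal/mol in electronic energy above the separated molecules at ωB97M-V/def2-TZVP//B3LYP-D3(BJ)/def2-SVP in the gas phase.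

The same question belongs to the two ends of the path. The calculation arrives at a -37.1 kcal/mol reaction energy in electronic energy between the separate, relaxed molecules of the two sides at B3LYP-D3(BJ)/def2-SVP in the gas phase. Taking the single points in the same order, there is a -33.7 kcal/mol reaction energy in electronic energy between the separate, relaxed molecules of the two sides at B3LYP/6-31G(d)//B3LYP-D3(BJ)/def2-SVP in the gas phase. Then stands a -39.0 kcal/mol reaction energy in electronic energy between the separate, relaxed molecules of the two sides at ωB97X-D/def2-SVP//B3LYP-D3(BJ)/def2-SVP in the gas phase. The last entry is a -36.5 kcal/mol reaction energy in electronic energy between the separate, relaxed molecules of the two sides at ωB97M-V/def2-TZVP//B3LYP-D3(BJ)/def2-SVP in the gas phase.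

What remains to be known is the size of each gap in the barrier against the geometry's own level, level by level in that order. In electronic energy in the gas phase, the change from B3LYP-D3(BJ)/def2-SVP to B3LYP/6-31G(d)//B3LYP-D3(BJ)/def2-SVP raises the barrier, counted from the separated molecules, by 5.0 kcal/mol. Turning to the second single point, in electronic energy in the gas phase, the change from B3LYP-D3(BJ)/def2-SVP to ωB97X-D/def2-SVP//B3LYP-D3(BJ)/def2-SVP raises the barrier, counted from the separated molecules, by 3.2 kcal/mol. And for the third, in electronic energy in the gas phase, the change from B3LYP-D3(BJ)/def2-SVP to ωB97M-V/def2-TZVP//B3LYP-D3(BJ)/def2-SVP raises the barrier, counted from the separated molecules, by 3.7 kcal/mol.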